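Notes on the allyl ether, so I can find my way back. The reactant is `[CH2:13]=[CH:3][CH2:10][O:1][c:12]1[cH:6][cH:5][c:4](-c2ccc(Br)cc2)[cH:2][cH:9]1`. C12 is the ring carbon that carries the ether oxygen O1. O1 carries the allyl chain: C10 on the oxygen, then C3, then the terminal carbon C13, with the double bond between C3 and C13. C6 is the ring carbon next to C12 and bears a hydrogen; C9 is the other ring carbon next to C12. C5 is the neighbour of C6, and C4, para to the oxygen, carries the bromophenyl group. The bromine sits on that second ring. The product is `[CH2:10]=[CH:3][CH2:13][C@@H:6]1[CH:5]=[C:4](c2ccc(Br)cc2)[CH:2]=[CH:9][C:12]1=[O:1]`. In it C6 bears a hydrogen and the allyl chain, now attached through C13, and C12 is a ketone carbon.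

So C6-C13 forms and O1-C10 breaks. C12-O1 rises to a double bond, C10-C3 rises to a double bond, and C3-C13 drops to a single bond. Inside the ring, C5-C4 and C2-C9 end up as double bonds, and C6-C5 and C6-C12 end up as single bonds. The calculation has a chair at the transition state, with six atoms in the ring: O1, C10, C3, C13, C6 and C12. Note to myself: the bond orders are of Wiberg's kind, in the IAO basis.

The forecaster reasoned that the step would cost the ring its aromatic character. It judged that the concerted shift would keep the transition state balanced, and it concluded that the transition state would be central. The forecaster expected O1-C10 to lead C6-C13, because cutting the bond to oxygen should leave a stabilized phenoxide-like fragment and an allyl cation-like fragment. It expected one concerted transition state with no intermediate, so the path should run in one stage. The forecaster reasoned that the loss of the aromatic ring should push the barrier up.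

Now the path itself. Barriers are counted from the minimum at the reactant end of the path; unless something else is named they are given in electronic energy, in the gas phase, at B3LYP-D3(BJ)/def2-SVP. The two bonds to watch are C6-C13 and O1-C10. On the way up, at 26% of the stretch of the path in which the bonds change the electronic energy at B3LYP-D3(BJ)/def2-SVP in the gas phase is 26.5 kcal/mol above the minimum at the reactant end of the path, with C6-C13 at 2.47 Å (bond order 0.12), O1-C10 at 1.81 Å (0.64).

Where does the transition state lie? The transition state lies at 54% of the stretch of the path in which the bonds change. The climb to that point comes out as a barrier in electronic energy above the minimum at the reactant end of the path at B3LYP-D3(BJ)/def2-SVP in the gas phase that comes to 34.0 kcal/mol. Beside it stands a barrier in electronic energy above the minimum at the reactant end of the path at ωB97M-V/def2-TZVP//B3LYP-D3(BJ)/def2-SVP in the gas phase that comes to 40.0 kcal/mol. The blind forecast of 33.0 kcal/mol for the barrier in electronic energy above the minimum at the reactant end of the path at B3LYP-D3(BJ)/def2-SVP in the gas phase lies 1.0 kcal/mol under the calculated value and counts as a hit. How far the bond changes have come is the next thing to check. The blind forecast that the transition state would be central holds: judged by how far the bond changes have come, the transition state is central.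

Which of the two bonds moves first? O1-C10 reaches half of its change at 39% of the stretch of the path in which the bonds change, and C6-C13 reaches half of its change at 63% of that stretch. O1-C10 is further along than C6-C13 at the transition state. The blind forecast that O1-C10 would change before C6-C13 along the path holds: along the path O1-C10 changes before C6-C13.

Past the top, the same two bonds are the ones to look at again. At 77% of the stretch of the path in which the bonds change the electronic energy at B3LYP-D3(BJ)/def2-SVP in the gas phase is 29.3 kcal/mol above the minimum at the reactant end of the path, with C6-C13 at 1.93 Å (bond order 0.66), O1-C10 at 2.36 Å (0.10).

Last item: the shape of the whole path. The blind forecast that the path would run in one stage holds: the path has a single stage.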